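Start with the groups in the reaction as drawn, `C[Si:2](C)(C)[C@@H:9]1[CH:3]=[CH:6][CH:5]=[C:1]1F>>C[Si:2](C)(C)[C@:1]1(F)[CH:9]=[CH:3][CH:6]=[CH:5]1`: a trimethylsilyl group stands on the ring carbon C9, and a fluorine stands on its neighbour C1. As drawn, from left to right, this step is a [1,5]-sigmatropic shift of a silyl group around a cyclopentadiene ring.

What is the reactant, `C[Si:2](C)(C)[C@@H:9]1[CH:3]=[CH:6][CH:5]=[C:1]1F`? It is a five-membered carbon ring, and you can walk round it as C9, C3, C6, C5, C1 and back to C9. C9 bears the silicon Si2 and one hydrogen, and it has single bonds to its ring neighbours C3 and C1. The ring holds two double bonds, C6-C3 and C1-C5, joined by the single bond C5-C6. C1 carries the fluorine and no hydrogen.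

Which bonds to silicon change? Si2-C1 forms and Si2-C9 breaks. The silicon keeps its three methyl groups throughout, and C9 and C1 are adjacent ring atoms.

And the ring bonds? C1-C5 drops to a single bond, and C6-C3 drops to a single bond. C9-C3 rises to a double bond, and C5-C6 rises to a double bond. What about the bond joining C9 and C1? It is drawn single on both sides of the arrow.

What is new in the product, `C[Si:2](C)(C)[C:1]1(F)[CH:9]=[CH:3][CH:6]=[CH:5]1`? C1 is now a ring carbon with four single bonds, carrying the fluorine and the trimethylsilyl group on one atom, and C9 is a doubly bonded carbon carrying only its hydrogen.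

Both barriers are electronic energies in the gas phase, counted from the reactant at its lowest located minimum, on geometries from B3LYP-D3(BJ)/def2-SVP. 20.2 kcal/mol at B3LYP-D3(BJ)/def2-SVP, 20.1 kcal/mol at B3LYP-D3(BJ)/def2-TZVP: this step's barrier moves by -0.1 kcal/mol between the two. The class's own record, 212 steps computed alike: a median move of -0.1 kcal/mol, eight of ten from -0.5 kcal/mol to +0.3 kcal/mol: this step lies inside that span. A small median move, -0.1 kcal/mol: on a next step of this class computed alike allow for 0.4 kcal/mol around the barrier at B3LYP-D3(BJ)/def2-SVP with the median added: so near the sum came to the barrier at B3LYP-D3(BJ)/def2-TZVP in eight of ten or more of these steps. For this step too the sum came within the allowance: 20.1 kcal/mol, 0.0 kcal/mol from its barrier at B3LYP-D3(BJ)/def2-TZVP.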